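`CC(=O)[C:6]#[N+:1][N-:2]C.C[C:3]#[C:8]Br`

Before any number is quoted, what has to happen to the atoms? C6-C8 forms and N2-C3 forms, and nothing in the drawing breaks outright. The two molecules are `CC(=O)[C:6]#[N+:1][N-:2]C` and `C[C:3]#[C:8]Br`, and they end as `CC(=O)[c:6]1[n:1][n:2](C)[c:3](C)[c:8]1Br`. C6 carries the acetyl group, N2 a methyl group, C3 a methyl group and C8 the bromine. The product as drawn holds a ring of five atoms, made of C6, N1, N2, C3 and C8.

How high is the saddle point, then? That question is incomplete until one knows which energy is meant and from where it is counted. For what comes next, the level is ωB97M-V/def2-TZVP//B3LYP-D3(BJ)/def2-SVP in the gas phase and the energies are given in electronic energy, unless something else is named; a barrier is counted from the separated molecules. In that convention the climb comes out as a barrier of 10.6 kcal/mol in electronic energy above the separated molecules at ωB97M-V/def2-TZVP//B3LYP-D3(BJ)/def2-SVP in the gas phase.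

What does this bare value leave out? To begin with, the vibrations. Zero-point energy is the vibrational energy that a molecule keeps even in its state of least motion. With it included, the calculation finds a barrier of 11.2 kcal/mol in electronic energy with zero-point energy above the separated molecules at ωB97M-V/def2-TZVP//B3LYP-D3(BJ)/def2-SVP in the gas phase. What about the thermal terms? As for these, going from electronic energy to enthalpy at B3LYP-D3(BJ)/def2-SVP in the gas phase moves the barrier, counted from the separated molecules, by 0.3 kcal/mol, which counts as about the same.

And the step to free energy? Here going from electronic energy to free energy (harmonic, 1 atm) at B3LYP-D3(BJ)/def2-SVP in the gas phase raises the barrier, counted from the separated molecules, by 12.3 kcal/mol. The saddle point then stands at a barrier of 22.9 kcal/mol in free energy (harmonic, 1 atm) above the separated molecules at ωB97M-V/def2-TZVP//B3LYP-D3(BJ)/def2-SVP in the gas phase. Does the handling of the softest vibrations matter to the value? Treated the other way, they lead to a barrier of 23.5 kcal/mol in free energy (low modes after Grimme, 1 atm) above the separated molecules at ωB97M-V/def2-TZVP//B3LYP-D3(BJ)/def2-SVP in the gas phase.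

Which method was asked is a separate matter. How does the bare electronic value look when the geometries are kept and only the method is exchanged? Set side by side, on the geometries optimised at B3LYP-D3(BJ)/def2-SVP, the saddle point's and those of the minima on both sides, the barrier in electronic energy above the separated molecules in the gas phase comes to 7.3 kcal/mol at B3LYP-D3(BJ)/def2-SVP, 9.5 kcal/mol at B3LYP-D3(BJ)/def2-TZVP, 9.5 kcal/mol at M06-2X/6-31G(d) and 10.6 kcal/mol at ωB97M-V/def2-TZVP. Against the geometry's own method, in electronic energy in the gas phase, the change from B3LYP-D3(BJ)/def2-SVP to B3LYP-D3(BJ)/def2-TZVP//B3LYP-D3(BJ)/def2-SVP raises the barrier, counted from the separated molecules, by 2.2 kcal/mol. Likewise, in electronic energy in the gas phase, the change from B3LYP-D3(BJ)/def2-SVP to M06-2X/6-31G(d)//B3LYP-D3(BJ)/def2-SVP raises the barrier, counted from the separated molecules, by 2.2 kcal/mol.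

One question on the kind of energy is still open. To which standard state does the free energy refer? With the other standard state and the harmonic treatment kept, the computed value is a barrier of 21.0 kcal/mol in free energy (harmonic, 1 M) above the separated molecules at ωB97M-V/def2-TZVP//B3LYP-D3(BJ)/def2-SVP in the gas phase.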